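Start with what hangs on the reacting atoms. In `CC(=O)[C:7]#[N+:9][O-:6]`, C7 carries an acetyl group, with the carbonyl carbon attached straight to C7, and its other neighbour is N9, joined to it by a triple bond. N9 bears the formal positive charge. O6 is bonded to N9 alone and bears the formal negative charge. Neither N9 nor O6 carries a group of its own, and C7 holds the one substituent of this molecule.

The partner is `C/[CH:3]=[CH:4]/C#N`, a small alkene with its double bond between C3 and C4. C3 carries a methyl group and one hydrogen. C4 carries a cyano group and one hydrogen, with the nitrile carbon attached straight to C4. The methyl and cyano groups stand across the double bond from each other in the (E) arrangement.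

Now the reaction, which as drawn is one step. C7 attaches to the alkene carbon that bears the cyano group: the new bond C7-C4 forms. O6 attaches to the alkene carbon that bears the methyl group: the new bond O6-C3 forms in the same step. C7-N9 drops to a double bond, and C4-C3 drops to a single bond. The formal charges on N9 and O6 are gone in the drawn product, and every atom of both partners ends up in it.

That product is `CC(=O)[C:7]1=[N:9][O:6][C@@H:3](C)[C@@H:4]1C#N`. Its ring has five atoms, and reading round it gives C7, N9, O6, C3, C4. The acetyl group stays on C7, which is now a ring carbon double-bonded to N9. The methyl group stays on C3, the ring carbon next to O6. The cyano group stays on C4, the ring carbon between C3 and C7. C3 and C4 each keep their hydrogen, and both are drawn as stereocentres.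

This reaction's class has a card, which rests on 30 reactions of our own computing; each is, as drawn, a 1,3-dipolar cycloaddition of a nitrile oxide to an alkene, and has a path that joins its two ends; all of them pair a nitrile oxide with an (E)-1,2-disubstituted alkene, come from parent structures in which the group on the nitrile oxide's carbon and the (E) group across the double bond from the methyl group are varied, and have 9 to 11 non-hydrogen atoms in all. The level is ωB97M-V/def2-TZVP//B3LYP-D3(BJ)/def2-SVP in the gas phase, the energies are electronic, and a barrier counts from the separated molecules. Eight of ten barriers of the card lie between 8.8 kcal/mol and 14.7 kcal/mol; the median is 11.7 kcal/mol. The card's test on itself: each member is left out in turn and given the median of the others; the mean absolute error is 2.4 kcal/mol, and 43% of the estimates lie within two kcal/mol. Made without this reaction, the estimate is 11.4 kcal/mol. The barrier from the calculation itself is 12.5 kcal/mol. That lies inside the span of the card's middle eight tenths. The estimate is 1.1 kcal/mol too low; this miss is smaller than the card's mean error, 2.4 kcal/mol. At the saddle point, C7-C4 measures 2.12 Å to 2.23 Å in eight of ten of the card's reactions, 2.19 Å by the card's estimate and 2.23 Å in the calculation; O6-C3 measures 2.19 Å to 2.61 Å in eight of ten of the card's reactions, 2.39 Å by the card's estimate and 2.20 Å in the calculation. The saddle point is early, judged by how far the bond changes have come.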